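`N#C[C:4]1=[C:1](C2CC2)[C@H:2]2O[C@@H:7]1[CH:3]=[CH:9]2`

Two bonds have to break, C2-C9 and C7-C3, and the drawing marks none that has to form between atoms that stand apart. The whole step, as drawn, is `N#C[C:4]1=[C:1](C2CC2)[C@H:2]2O[C@@H:7]1[CH:3]=[CH:9]2>>N#C[c:4]1[c:1](C2CC2)[cH:2]o[cH:7]1.[CH:9]#[CH:3]`. As drawn, from left to right, this step is a retro-Diels-Alder loss of an alkyne from a 7-oxanorbornadiene to a furan.

Check that name against the atoms. C2 and C7 are the bridgehead carbons, each with one hydrogen, and the ring oxygen bridges them. C1 is joined to C2 and carries the cyclopropyl group. C4 is joined to C7 and carries the cyano group. C1 and C4 share a double bond in the reactant. C3 and C9 share the other double bond, and C3 hangs on C7 while C9 hangs on C2. The carbon ring therefore runs C1, C2, C9, C3, C7, C4, and both breaking bonds belong to it. Cut them, and C3 and C9 leave with their two hydrogens as the alkyne `C#C`, triple-bonded to each other. What stays behind is the furan `N#C[c:4]1[cH:7]o[cH:2][c:1]1C1CC1`, whose ring is C1, C2, the oxygen, C7 and C4. Each hydrogen stays on its carbon, and the cyclopropyl and cyano groups stay on C1 and C4. The two ends of the breaking pair are different, then: C2 stands next to the cyclopropyl carbon, C7 next to the cyano carbon.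

The drawing says nothing about energy, and nothing about the path. For those the calculation has to speak. The level is B3LYP-D3(BJ)/def2-SVP in the gas phase and the energies are given in electronic energy, unless something else is named; a barrier is counted from the minimum at the reactant end of the path. Charges are IAO charges and bond orders are Wiberg bond orders in the IAO basis. Along the path the bonds change in one stage.

Take the pair C2-C9 and C7-C3 on the climb: what length and bond order does each have, and what has the energy come to? At 24% of the stretch of the path in which the bonds change the electronic energy at B3LYP-D3(BJ)/def2-SVP in the gas phase is 24.1 kcal/mol above the minimum at the reactant end of the path, with C2-C9 at 1.94 Å (bond order 0.72), C7-C3 at 1.81 Å (0.79).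

Where does the transition state lie? The transition state comes at 53% of the stretch of the path in which the bonds change.

How high is that saddle point? The path has a barrier in electronic energy above the minimum at the reactant end of the path at B3LYP-D3(BJ)/def2-SVP in the gas phase that comes to 38.7 kcal/mol. Beside it stands a barrier in electronic energy above the minimum at the reactant end of the path at ωB97M-V/def2-TZVP//B3LYP-D3(BJ)/def2-SVP in the gas phase that comes to 43.0 kcal/mol.

And how much of the change in C2-C9 and C7-C3 is done at that saddle point? The two breaking bonds have made 61% of their change in bond order at the transition state, on average: by that measure (under 40% early, over 60% late) it is late; where it lies on the way, in per cent of the stretch, is another measure.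

Beyond the saddle point, what is left of the bonds from C2 to C9 and from C7 to C3? At 74% of the stretch of the path in which the bonds change the electronic energy at B3LYP-D3(BJ)/def2-SVP in the gas phase is 33.2 kcal/mol above the minimum at the reactant end of the path, with C2-C9 at 2.41 Å (bond order 0.14), C7-C3 at 2.33 Å (0.17).

The point at 74% of that stretch is not the path's end: its energy stands 20.0 kcal/mol above the minimum at the product end of the path. The step carries a 13.2 kcal/mol reaction energy in electronic energy between the minima at the two ends of the path at B3LYP-D3(BJ)/def2-SVP in the gas phase.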